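The bonds to be made and broken are read off the drawn step, `FC(F)(F)/[CH:2]=[CH:7]/[CH:1]=[CH2:6].Fc1cc(F)cc(C[CH:5]=[O:8])c1>>Fc1cc(F)cc(C[C@@H:5]2[C@@H:2](C(F)(F)F)[CH:7]=[CH:1][CH2:6][O:8]2)c1`. C2-C5 forms and C6-O8 forms, and these are two new bonds. No bond is drawn as broken outright. C5-O8 drops to a single bond, C2-C7 drops to a single bond and C1-C6 drops to a single bond, while C7-C1 rises to a double bond. C2 carries the trifluoromethyl group, and C5 is the aldehyde carbon, with O8 as its oxygen. As drawn, from left to right, this step is a hetero-Diels-Alder reaction of a diene with a heterodienophile.

What has to be known before any number is trusted? The origin of the structures, to begin with. The saddle point and the minima on both sides were optimised at B3LYP-D3(BJ)/def2-SVP, and at that saddle point the reacting atoms form a ring of six atoms, with an exo shape. Every other level named below is a single point on those geometries. The level is B3LYP-D3(BJ)/def2-SVP in the gas phase, the energies are given in electronic energy and a barrier is counted from the separated molecules, unless something else is named. A sceptic then has two questions. How high is the barrier at each level? How far does the number differ from one level to another?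

A barrier is always a barrier at some level. The differences come next, and the barriers themselves behind them. What happens at the level that shares its first name with the geometry's own? In the calculation, set against B3LYP-D3(BJ)/def2-SVP, B3LYP/6-31G(d)//B3LYP-D3(BJ)/def2-SVP raises the barrier, counted from the separated molecules, by 10.4 kcal/mol; both barriers are in electronic energy in the gas phase. What of a level with a different name? As computed, set against B3LYP-D3(BJ)/def2-SVP, M06-2X/6-311+G(d,p)//B3LYP-D3(BJ)/def2-SVP raises the barrier, counted from the separated molecules, by 5.3 kcal/mol; both barriers are in electronic energy in the gas phase. One level remains to be asked about. By the calculation, set against B3LYP-D3(BJ)/def2-SVP, ωB97M-V/def2-TZVP//B3LYP-D3(BJ)/def2-SVP raises the barrier, counted from the separated molecules, by 7.3 kcal/mol; both barriers are in electronic energy in the gas phase.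

Those are differences, and a sceptic still wants the barriers themselves, in the same order of levels, beginning from the geometry's own. Computed across the levels, the barrier in electronic energy above the separated molecules in the gas phase, always with the saddle point and the minima on both sides as optimised at B3LYP-D3(BJ)/def2-SVP, comes to 16.5 kcal/mol at B3LYP-D3(BJ)/def2-SVP, 26.9 kcal/mol at B3LYP/6-31G(d), 21.8 kcal/mol at M06-2X/6-311+G(d,p) and 23.8 kcal/mol at ωB97M-V/def2-TZVP.

What remains open is the energy between the two sides of the step, asked of each level in turn. The calculation opens with a reaction energy that comes to -30.3 kcal/mol in electronic energy between the separate, relaxed molecules of the two sides at B3LYP-D3(BJ)/def2-SVP in the gas phase. Next comes a reaction energy that comes to -21.0 kcal/mol in electronic energy between the separate, relaxed molecules of the two sides at B3LYP/6-31G(d)//B3LYP-D3(BJ)/def2-SVP in the gas phase. Then comes a reaction energy that comes to -31.9 kcal/mol in electronic energy between the separate, relaxed molecules of the two sides at M06-2X/6-311+G(d,p)//B3LYP-D3(BJ)/def2-SVP in the gas phase. Last stands a reaction energy that comes to -29.9 kcal/mol in electronic energy between the separate, relaxed molecules of the two sides at ωB97M-V/def2-TZVP//B3LYP-D3(BJ)/def2-SVP in the gas phase.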